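`[CH:2]#[N+:1][CH2-:9].Fc1c(F)c(F)c([C:5]#[CH:4])c(F)c1F`

This case is best read from the substituents on the reacting atoms, and the drawing is plain about them. The left-hand partner is a chain of three heavy atoms. C2 bears one hydrogen and a triple bond to N1, N1 carries the formal positive charge, and C9 is a methylene end with the formal negative charge. No other substituent sits on this chain. In the alkyne, C4 is the terminal carbon with its one hydrogen, and C5 carries the pentafluorophenyl group. The reaction as drawn is `[CH:2]#[N+:1][CH2-:9].Fc1c(F)c(F)c([C:5]#[CH:4])c(F)c1F>>Fc1c(F)c(F)c([C:5]2=[CH:4][CH2:9][N:1]=[CH:2]2)c(F)c1F`.

The step drawn here, read from left to right, is a 1,3-dipolar cycloaddition of a nitrile ylide to an alkyne. Two bonds form, C2-C5 and C9-C4, so each end of the chain takes a new bond to one carbon of the alkyne, and the carbon bearing the pentafluorophenyl group joins C2. C5-C4 and N1-C2 are each drawn triple on the left and double on the right. The product holds a five-membered ring with one nitrogen in it and is drawn with no formal charges. In that ring C9 stands between N1 and C4, C2 stands between N1 and C5, and C5 keeps the pentafluorophenyl group. The drawing settles which atoms end up joined; energies and positions along the path have to come from the calculation.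

What follows is electronic energy at B3LYP-D3(BJ)/def2-SVP in the gas phase wherever nothing else is named, with each barrier counted from the complex of the two partners. Bond orders are Wiberg bond orders in the IAO basis. Along the path the bonds change in one stage. The atoms to watch are the two pairs, C2 with C5 and C9 with C4. At 2% of the stretch of the path in which the bonds change the electronic energy at B3LYP-D3(BJ)/def2-SVP in the gas phase is 6.8 kcal/mol above the complex of the two partners, with C2-C5 at 2.78 Å (bond order 0.05), C9-C4 at 2.71 Å (0.06).

How high is the barrier on the way to the transition state? The calculation gives a barrier of 10.4 kcal/mol in electronic energy above the complex of the two partners at B3LYP-D3(BJ)/def2-SVP in the gas phase, beside a barrier of 11.7 kcal/mol in electronic energy above the complex of the two partners at ωB97M-V/def2-TZVP//B3LYP-D3(BJ)/def2-SVP in the gas phase.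

Where does the transition state lie? The transition state comes at 26% of the stretch of the path in which the bonds change.

How far have the two forming bonds come there? The two forming bonds have made 20% of their change in bond order at the transition state, on average: by that measure (under 40% early, over 60% late) it is early; where it lies on the way, in per cent of the stretch, is another measure. Turning again to C2-C5 and C9-C4, at 26% of the stretch of the path in which the bonds change the electronic energy at B3LYP-D3(BJ)/def2-SVP in the gas phase is 10.4 kcal/mol above the complex of the two partners, with C2-C5 at 2.52 Å (bond order 0.18), C9-C4 at 2.40 Å (0.23). The point at 26% of that stretch is not the path's end: its energy stands 98.0 kcal/mol above the minimum at the product end of the path. For the step as drawn, the calculation gives a reaction energy of -87.6 kcal/mol in electronic energy between the minima at the two ends of the path at B3LYP-D3(BJ)/def2-SVP in the gas phase.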